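`CCOC(=O)CC[C@H:1]([CH3:5])[O:2][C:7](SC)=[S:8]>>CCOC(=O)CC[CH:1]=[CH2:5].CS[C:7](=[O:2])[SH:8]`

`CS[C:7](=[S:8])[O:2][C@H:1](CCC(=O)C(F)(F)F)[CH3:5]>>CS[C:7]([SH:8])=[O:2].O=C(CC[CH:1]=[CH2:5])C(F)(F)F`

Each of the two reactions drawn here, read from left to right, is a Chugaev elimination.

The two reactants differ in one group at the end of the chain: an ethoxycarbonyl group in the ethoxycarbonyl member, a trifluoroacetyl group in the trifluoroacetyl member. Everything else in the two drawings is shared. Each molecule is a methyl xanthate of a secondary alcohol. The secondary carbon C1 is bonded to the oxygen O2, the methyl carbon C5 and a chain of two methylene groups that ends in the changed group. O2 is bonded to C7, which also holds the thione sulfur S8 and a methylthio group. H5 is one of the hydrogens on C5.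

Both reactions form and break the same bonds. The H5-S8 bond forms, and the H5-C5 and C1-O2 bonds break. C5-C1 rises to a double bond, O2-C7 rises to a double bond, and C7-S8 drops to a single bond. At the transition state, the reacting atoms S8, C7, O2, C1, C5 and H5 form a ring of six atoms.

The changed group stands on none of these atoms and on no neighbour of them: two methylene carbons lie between its carbonyl carbon and C1.

Each reaction gives two products. One is a terminal alkene with C1 and C5 as its double-bonded carbons, and it retains the chain and the changed group: an ethyl ester in the ethoxycarbonyl member, a trifluoromethyl ketone in the trifluoroacetyl member. The other is common to both: C7 carries O2 as its carbonyl oxygen, the methylthio group and S8, now bonded to the former H5.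

The barriers are given at B3LYP-D3(BJ)/def2-SVP, in the gas phase, all of them; either member's barrier starts from the reactant at its lowest located minimum; gaps of 1.0 kcal/mol or less are left uncalled; no structure is optimised anew for the other kind of energy: geometries and harmonic frequencies are those of B3LYP-D3(BJ)/def2-SVP; a free energy here means 298.15 K and an ideal gas at 1 atm for every molecule.

The ethoxycarbonyl member's barrier stands at 34.4 kcal/mol and the trifluoroacetyl member's at 34.5 kcal/mol in electronic energy; the gap, 0.1 kcal/mol, is too close to call.

In free energy, the ethoxycarbonyl member has a barrier of 29.6 kcal/mol and the trifluoroacetyl member one of 30.8 kcal/mol; the gap is 1.2 kcal/mol, and the lower barrier is the ethoxycarbonyl member's.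

The change from electronic energy to free energy moves the ethoxycarbonyl member's barrier by -4.8 kcal/mol and the trifluoroacetyl member's by -3.7 kcal/mol; the gap, the trifluoroacetyl member's barrier less the ethoxycarbonyl member's, goes from +0.1 kcal/mol to +1.2 kcal/mol: a move of 1.1 kcal/mol.

Over 75 counted pairs, made of 92 reactions of this class, a barrier's move has a median size of 5.2 kcal/mol, a gap's move one of 0.6 kcal/mol, and eight of ten gaps move by no more than 1.2 kcal/mol; 56 of the pairs have a gap that is called in electronic energy: in free energy the order is kept in 46 of these, turned round in none and too close to call in 10; this pair is one of those counted.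

For a further pair of this class, the estimate of the gap in free energy is the gap in electronic energy, to within 1.2 kcal/mol in eight cases of ten; a single barrier is another matter: its median move, 5.2 kcal/mol, is at least twice the gap's, 0.6 kcal/mol; what is counted is what the change of the kind of energy does to a pair's gap, not the error of the harmonic treatment.

For this pair the gap's move is 1.1 kcal/mol: within the 1.2 kcal/mol that covers eight cases of ten; in electronic energy the two are too close to call; in free energy the ethoxycarbonyl member has the lower barrier.

How often such an estimate holds was counted on some computed cases of the class; for further cases it may hold less often.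

On the same geometries the more reliable ωB97M-V/def2-TZVP gives electronic barriers of 41.6 kcal/mol for the ethoxycarbonyl member and 41.7 kcal/mol for the trifluoroacetyl member.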